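Straight off the drawing `C[C@H:3]1[CH:8]=[C:4](c2cc(F)cc(F)c2)[CH2:1][C:5](=O)[O:6]1>>C/[CH:3]=[CH:8]\[C:4](c1cc(F)cc(F)c1)=[CH2:1].O=[C:5]=[O:6]`, C3 carries a methyl group and one hydrogen, C4 carries a difluorophenyl group, and C5 carries a carbonyl oxygen. The step drawn here, read from left to right, is a retro-hetero-Diels-Alder loss of carbon dioxide from a 3,6-dihydro-2-pyranone to a diene. The reactant `C[C@H:3]1[CH:8]=[C:4](c2cc(F)cc(F)c2)[CH2:1][C:5](=O)[O:6]1` is one six-membered ring holding a single oxygen atom, with the difluorophenyl group attached as a substituent. Walking round it: C3 is a stereocentre, bonded to the methyl group, its hydrogen, O6 and C8. C8 bears one hydrogen and is double-bonded to C4. C4 has no hydrogen, and its remaining ring bond goes to C1. C1 is a methylene group between C4 and C5. C5 is the carbonyl carbon, joined to C1 and to the ring oxygen O6, and O6 closes the ring back to C3. The two fluorines of the aryl group stand meta to C4, with one ring carbon between them. No atom carries a formal charge as drawn.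

Two bonds break: C1-C5 and C3-O6. With both gone the ring is open, and C5 leaves with its carbonyl oxygen and O6 as carbon dioxide `O=[C:5]=[O:6]`, where O6-C5 rises to a double bond. In the diene `[CH2:1]=[C:4](/[CH:8]=[CH:3]\C)c1cc(F)cc(F)c1`, C1-C4 rises to a double bond, C8-C3 rises to a double bond, and C4-C8 drops to a single bond. C1 is now a methylene end. C3 bears the methyl group and one hydrogen, and its stereocentre is gone. As drawn, the methyl group and C4 stand cis across C8-C3.

On geometries from B3LYP-D3(BJ)/def2-SVP throughout: electronic energies in the gas phase, with barriers from the reactant at its lowest located minimum. The barrier of this step: 51.0 kcal/mol at M06-2X/def2-TZVP; 49.5 kcal/mol at ωB97M-V/def2-TZVP; the move, -1.5 kcal/mol. That move has a median of -1.4 kcal/mol in its class (476 steps computed alike) and runs from -1.8 kcal/mol to -0.9 kcal/mol in eight of ten: this step lies inside that span. In eight of ten or more of these steps the class's median, added to the barrier at M06-2X/def2-TZVP, gave the barrier at ωB97M-V/def2-TZVP to within 0.5 kcal/mol: on a next step of the class computed alike allow for that much. Held against this step: the sum, 49.6 kcal/mol, lies 0.1 kcal/mol from the barrier at ωB97M-V/def2-TZVP, 49.5 kcal/mol: inside the allowance.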